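Note to self, two reactions as drawn: the 2-methoxypropyl member, `CO[C@@H:5](C)[CH2:7][O:3][CH:8]=[O:4]>>CO[C:5](C)=[CH2:7].[O:3]=[CH:8][OH:4]`, and the 2-methylbutyl member, `CC[C@@H:5](C)[CH2:7][O:3][CH:8]=[O:4]>>CC[C:5](C)=[CH2:7].[O:3]=[CH:8][OH:4]`. Taken from left to right as drawn, the one reaction is an ester pyrolysis (syn elimination of an acid from a carboxylic or carbonic ester) and so is the other.

Same in both: one ester on the left-hand side; on the right-hand side two molecules, formic acid and an alkene. The bond changes are also common to both. New on the right-hand side: H5-O4 forms, C5-C7 rises to a double bond, and O3-C8 rises to a double bond, while C8-O4 drops to a single bond. Gone: H5-C5 and C7-O3 are both broken. The one changed group sits directly on C5, an atom whose bonds change: a methoxy group in the 2-methoxypropyl member, an ethyl group in the 2-methylbutyl member. On the left-hand side, C5 is the carbon carrying H5. On the right-hand side, the group stays on C5, now an alkene carbon. The methoxy group is attached through its oxygen, the ethyl group through its methylene carbon.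

A reaction energy is, for both members, the difference between the separate, relaxed molecules of the two sides, left-hand side subtracted from right-hand side; lower means more negative or less positive, and a lower member is named only where the two differ by more than 1.0 kcal/mol; the level B3LYP-D3(BJ)/def2-SVP and the gas phase are common to the four reaction energies; the four numbers rest on the structures optimised at B3LYP-D3(BJ)/def2-SVP, on which the harmonic frequencies are computed at the same level; the conditions behind a free energy are an ideal gas at 1 atm for each molecule, and 298.15 K; both reactions split one molecule into two; the entropy gained with the new free motion enters only the free energy, with a minus sign. The reaction energies in electronic energy are 13.3 kcal/mol (the 2-methoxypropyl member) and 17.8 kcal/mol (the 2-methylbutyl member): the 2-methoxypropyl member is lower in reaction energy by 4.5 kcal/mol. The 2-methoxypropyl member's reaction energy in free energy amounts to -1.9 kcal/mol, the 2-methylbutyl member's to 2.8 kcal/mol: a difference of 4.7 kcal/mol, and the 2-methoxypropyl member lies lower. The difference, the 2-methylbutyl member's reaction energy less the 2-methoxypropyl member's, is what a formal exchange would cost or give: the 2-methylbutyl member's reaction forwards together with the 2-methoxypropyl member's backwards. The 2-methoxypropyl member's reaction energy shifts by -15.2 kcal/mol between electronic energy and free energy; the 2-methylbutyl member's shifts by -15.0 kcal/mol; the difference reads +4.5 kcal/mol in electronic energy and +4.7 kcal/mol in free energy and so changes by 0.2 kcal/mol. Within the class (156 counted pairs from 168 reactions), by size, reaction energies shift by 14.8 kcal/mol in the median and differences change by 0.5 kcal/mol; eight in ten differences change by no more than 1.0 kcal/mol; for the 87 pairs that can be ranked in electronic energy, the ranking in free energy is the same in 72, reversed in none and too close to call in 15; this pair is part of that count. Looking ahead to the next pair of this class, no correction is applied: the difference in electronic energy is taken over in free energy, and eight times out of ten that misses by 1.0 kcal/mol or less; the lower member stays the lower in 72 of 87 pairs that can be ranked; the 0.5 kcal/mol of a difference compares with 14.8 kcal/mol for a reaction energy on its own: at least double; agreement between the two settings is counted; the accuracy of the harmonic treatment is a separate matter. The rule, applied to this pair, misses by 0.2 kcal/mol, within the 1.0 kcal/mol allowed; the 2-methoxypropyl member stays the lower member, in electronic energy and in free energy.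

How often such an estimate holds was counted on some computed cases of the class; for further cases it may hold less often.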